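Question: how high is the barrier of this step, and by how much does that number differ from level to level on structures optimised once?

One partner, `CC/[CH:8]=[N+:4](/C)[O-:5]`, carries an ethyl group and a hydrogen on C8. Next to C8, N4 bears a methyl group and the formal positive charge, and O5 on N4 bears the formal negative charge. The other partner, `C[Se][CH:3]=[CH2:9]`, carries a methylseleno group on C3, and its second alkene carbon, C9, is a methylene end. The reaction as drawn is `CC/[CH:8]=[N+:4](/C)[O-:5].C[Se][CH:3]=[CH2:9]>>CC[C@@H:8]1[N:4](C)[O:5][C@@H:3]([Se]C)[CH2:9]1`.

As drawn, from left to right, this step is a 1,3-dipolar cycloaddition of a nitrone to an alkene.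

Two bonds form, C8-C9 and O5-C3. C8-N4 drops to a single bond, and C9-C3 drops to a single bond. The product holds a five-membered ring of C8, N4, O5, C3 and C9, with the ethyl group on C8, the methyl group on N4 and the methylseleno group on C3. The transition state is endo, with methylseleno as the reference group, and in it the reacting atoms form a ring of five atoms.

This saddle point and the minima on both sides were optimised at B3LYP-D3(BJ)/def2-SVP, and each other level is a single point on those geometries. What barrier does each level assign to this one saddle point? What reaction energy does each assign to the step? And how far does each barrier stand from the value at the geometry's own level?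

The setting, unless another is named: electronic energy, B3LYP-D3(BJ)/def2-SVP, the gas phase, with a barrier measured from the separated molecules.

The optimisation level itself supplies a barrier of 7.6 kcal/mol above the separated molecules, in electronic energy at B3LYP-D3(BJ)/def2-SVP in the gas phase. Among the single points, the calculation arrives at a barrier of 15.3 kcal/mol above the separated molecules, in electronic energy at B3LYP/6-31G(d)//B3LYP-D3(BJ)/def2-SVP in the gas phase. The next level, on the same basis set, gives a barrier of 9.3 kcal/mol above the separated molecules, in electronic energy at M06-2X/6-31G(d)//B3LYP-D3(BJ)/def2-SVP in the gas phase. The remaining three levels share one basis set, and the first of them yields a barrier of 11.4 kcal/mol above the separated molecules, in electronic energy at PBE0-D3(BJ)/def2-TZVP//B3LYP-D3(BJ)/def2-SVP in the gas phase. The second returns a barrier of 13.7 kcal/mol above the separated molecules, in electronic energy at ωB97M-V/def2-TZVP//B3LYP-D3(BJ)/def2-SVP in the gas phase. The third returns a barrier of 15.8 kcal/mol above the separated molecules, in electronic energy at ωB97X-D/def2-TZVP//B3LYP-D3(BJ)/def2-SVP in the gas phase.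

Now the two ends of the step, taken in the same order of levels. The optimisation level supplies a reaction energy of -30.2 kcal/mol between the separate, relaxed molecules of the two sides, in electronic energy at B3LYP-D3(BJ)/def2-SVP in the gas phase. The single points begin with a reaction energy of -25.4 kcal/mol between the separate, relaxed molecules of the two sides, in electronic energy at B3LYP/6-31G(d)//B3LYP-D3(BJ)/def2-SVP in the gas phase. Its partner on the same basis set gives a reaction energy of -39.9 kcal/mol between the separate, relaxed molecules of the two sides, in electronic energy at M06-2X/6-31G(d)//B3LYP-D3(BJ)/def2-SVP in the gas phase. The three levels that share the other basis set yield, in turn, a reaction energy of -31.6 kcal/mol between the separate, relaxed molecules of the two sides, in electronic energy at PBE0-D3(BJ)/def2-TZVP//B3LYP-D3(BJ)/def2-SVP in the gas phase. The second of these returns a reaction energy of -33.2 kcal/mol between the separate, relaxed molecules of the two sides, in electronic energy at ωB97M-V/def2-TZVP//B3LYP-D3(BJ)/def2-SVP in the gas phase. The third returns a reaction energy of -29.7 kcal/mol between the separate, relaxed molecules of the two sides, in electronic energy at ωB97X-D/def2-TZVP//B3LYP-D3(BJ)/def2-SVP in the gas phase.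

What remains is the distance of each barrier from the geometry's own level. Taking the levels once again in that order, going from B3LYP-D3(BJ)/def2-SVP to B3LYP/6-31G(d)//B3LYP-D3(BJ)/def2-SVP, in electronic energy in the gas phase, raises the barrier, counted from the separated molecules, by 7.7 kcal/mol. On the same basis set, going from B3LYP-D3(BJ)/def2-SVP to M06-2X/6-31G(d)//B3LYP-D3(BJ)/def2-SVP, in electronic energy in the gas phase, raises the barrier, counted from the separated molecules, by 1.7 kcal/mol. Turning to the three remaining levels, going from B3LYP-D3(BJ)/def2-SVP to PBE0-D3(BJ)/def2-TZVP//B3LYP-D3(BJ)/def2-SVP, in electronic energy in the gas phase, raises the barrier, counted from the separated molecules, by 3.8 kcal/mol. Next, going from B3LYP-D3(BJ)/def2-SVP to ωB97M-V/def2-TZVP//B3LYP-D3(BJ)/def2-SVP, in electronic energy in the gas phase, raises the barrier, counted from the separated molecules, by 6.1 kcal/mol. Finally, going from B3LYP-D3(BJ)/def2-SVP to ωB97X-D/def2-TZVP//B3LYP-D3(BJ)/def2-SVP, in electronic energy in the gas phase, raises the barrier, counted from the separated molecules, by 8.2 kcal/mol.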